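I look at `c1cc(-c2n[n:8]c3c(n2)c(C)nc(C)c3)ccn1.[CH2:1]([Br:2])C=C>>C=C[CH2:1][n+:8]1nc(-c2ccncc2)nc2c1cc(C)nc2C.[Br-:2]`. N8-C1 has to form. C1-Br2 has to break. Both bonds meet at C1, and both change in the same step. The change drawn is a halide displacement at carbon by a pyridine-type nitrogen.

Now the surroundings of the reacting atoms. C1 is a methylene carbon. It carries Br2 and a vinyl group. N8 is a ring nitrogen with two ring neighbours: a second ring nitrogen and a ring-fusion carbon. The pyridyl group stands on the carbon next to that second nitrogen. Two methyl groups stand on the other six-membered ring of the substrate. The substrate has further ring nitrogens, but the drawn product carries the allyl group on N8.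

Then the charges as drawn. The substrate and the allyl bromide are neutral. In the products, N8 bears a formal positive charge and Br2 is a bromide ion. So charge separates between the two sides.

That leaves me with three questions. What do the two bonds look like at the saddle point? Which partner gives electrons? How large is the barrier?

I take the lengths in turn. For the bond that breaks, the calculation shows C1-Br2 measuring 1.96 Å at the reactant end of the path. The saddle point has lengths of 1.83 Å for N8-C1 and 2.64 Å for C1-Br2 in the transition structure. For the bond at N8, I set beside these N8-C1 at 1.48 Å in the path's last minimum.

Lengths alone leave me short of a measure for each bond, and here GFN2-xTB gave charges and Wiberg bond orders. The saddle point shows an N8-C1 bond order of 0.59 at the saddle and a C1-Br2 bond order of 0.19.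

Now the electrons. In the calculation, the substrate has given up charge at the saddle point, and the allyl bromide has taken up charge at the saddle point.

I turn to the height.

Both geometries and energies rest on OrbMol v2, which is a neural network potential. For the energy I fix the terms: the zero is the two partners' complex, in gas-phase electronic energy, if nothing else is said. The step carries a 36.3 kcal/mol barrier. One starting conformer lies behind the barrier. The potential imitates ωB97M-V with def2-TZVPD.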